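`C[C:2](=[CH2:6])[C:5](F)=[CH2:3].C[CH:9]=[O:7]>>C[C:2]1=[C:5](F)[CH2:3][C@H:9](C)[O:7][CH2:6]1`

`C[C:2](=[CH2:6])[C:5](F)=[CH2:3].COC(=O)[CH:9]=[O:7]>>COC(=O)[C@H:9]1[CH2:3][C:5](F)=[C:2](C)[CH2:6][O:7]1`

Read from left to right, both reactions drawn here are of one class: each is a hetero-Diels-Alder reaction of a diene with a heterodienophile.

The methyl member and the methoxycarbonyl member share one diene, a butadiene with a methyl group on C2 and a fluorine on C5; its two double bonds are C2-C6 and C3-C5, and the C5-C2 bond links them. Each member also brings one aldehyde, whose carbon-oxygen double bond is C9-O7. In the methyl member that partner is acetaldehyde, in the methoxycarbonyl member methyl glyoxylate. Two new bonds form in both: C3-C9 between a diene end and the aldehyde carbon, and C6-O7 between the other diene end and the aldehyde oxygen. No bond breaks outright. C9-O7, C3-C5 and C2-C6 each drop to a single bond, and C5-C2 rises to a double bond. The one group that differs stands directly on C9, a reacting atom that takes up the new C3-C9 bond: a methyl group in the one member, a methoxycarbonyl group in the other. Both products are rings of six atoms, O7, C6, C2, C5, C3 and C9, with the methyl group on C2 and the fluorine on C5 at the ring double bond. C9 is a stereocentre in each product and carries the varied group there.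

A gap is called only where it is larger than 1.0 kcal/mol; one set of geometries, from B3LYP-D3(BJ)/def2-SVP, serves both levels; for either member a barrier is the height above the separated molecules; electronic energy and the gas phase hold for every barrier here. The members are compared by their exo transition states, and the endo ones are left out.

At B3LYP/def2-SVP the barrier is 27.9 kcal/mol for the methyl member and 19.7 kcal/mol for the methoxycarbonyl member; the gap is 8.2 kcal/mol, and the lower barrier is the methoxycarbonyl member's.

At B3LYP-D3(BJ)/def2-SVP, the methyl member has a barrier of 21.7 kcal/mol and the methoxycarbonyl member one of 12.4 kcal/mol; the methoxycarbonyl member's is the lower by 9.3 kcal/mol.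

Between B3LYP/def2-SVP and B3LYP-D3(BJ)/def2-SVP the two barriers move by -6.2 kcal/mol (the methyl member) and -7.3 kcal/mol (the methoxycarbonyl member); with its sign, as the methoxycarbonyl member's barrier less the methyl member's, the gap reads -8.2 kcal/mol and then -9.3 kcal/mol: a move of 1.1 kcal/mol.

Across 509 counted pairs of 516 reactions in this class, the sizes of the moves have these medians: 7.2 kcal/mol for a barrier, 0.3 kcal/mol for a gap; for eight of ten gaps the move is 0.8 kcal/mol or less; counted over the 349 pairs whose gap is called at B3LYP/def2-SVP: the same order at B3LYP-D3(BJ)/def2-SVP in 322, the other order in 2, too close to call in 25; this pair is among those counted.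

When a further pair of the class is taken up, what the gap is at B3LYP/def2-SVP serves as the estimate at B3LYP-D3(BJ)/def2-SVP, and 0.8 kcal/mol is what eight of ten keep within; a single barrier is another matter: its median move, 7.2 kcal/mol, is at least twice the gap's, 0.3 kcal/mol; the 0.8 kcal/mol comes from the spread of the gaps' moves and holds nothing of the error of either level.

For this pair the gap's move is 1.1 kcal/mol: beyond the 0.8 kcal/mol of eight in ten; the order of the two holds, with the methoxycarbonyl member the lower at B3LYP/def2-SVP as at B3LYP-D3(BJ)/def2-SVP.

How often such an estimate holds was counted on some computed cases of the class; for further cases it may hold less often.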